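Student: Which bonds have to be made and broken in `COC(=O)c1ccc([N+:9]([CH-:7][CH:6]=[CH2:5])=[CH2:8])cc1>>COC(=O)c1ccc([N:9]2[CH:7]=[CH:6][CH2:5][CH2:8]2)cc1`, and how high is the barrier of this step?

Tutor: The bond to be made is C8-C5, with every other change a change of order: N9-C8 drops to a single bond, C6-C5 drops to a single bond, and C7-C6 rises to a double bond. As drawn, from left to right, this step is a 1,5-electrocyclisation of a C-vinyl azomethine ylide. Take the reactant atom by atom. N9 carries the formal positive charge and has three neighbours: the benzene ring, C7 and C8. C8 is a methylene end, joined to N9 by a double bond and bearing two hydrogens. C7 carries the formal negative charge, bears one hydrogen and is joined to N9 by a single bond. The chain runs on from C7 to C6, which bears one hydrogen, and C6 is doubly bonded to C5, another methylene end with two hydrogens. The reacting chain therefore holds five atoms, C8, N9, C7, C6 and C5, and its two ends are the methylene carbons C8 and C5. The one substituent on these atoms stands on N9: a benzene ring that carries a methyl ester group at the position opposite the nitrogen. C5, C6, C7 and C8 bear hydrogen alone. The benzene ring and the ester group are drawn alike on both sides. The product has a new five-membered ring, closed by C8-C5, and both formal charges are gone. N9 is now a neutral ring nitrogen bearing the benzene ring, C7 and C6 are the doubly bonded pair of the ring, and C5 and C8 are ring methylene carbons.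

Gas phase, electronic energies, barriers from the reactant at its lowest located minimum; the geometries come from B3LYP-D3(BJ)/def2-SVP. The barrier of this step: 8.6 kcal/mol at M06-2X/def2-TZVP; 7.1 kcal/mol at ωB97M-V/def2-TZVP; the move, -1.5 kcal/mol. Eight of ten of the 49 steps of its class computed alike show a move between -2.4 kcal/mol and -1.4 kcal/mol, with a median of -1.7 kcal/mol: this step lies inside that span. In eight of ten or more of these steps the class's median, added to the barrier at M06-2X/def2-TZVP, gave the barrier at ωB97M-V/def2-TZVP to within 0.7 kcal/mol: on a next step of the class computed alike allow for that much. For this step too the sum came within the allowance: 6.9 kcal/mol, 0.2 kcal/mol from its barrier at ωB97M-V/def2-TZVP; taken as it is, the barrier at M06-2X/def2-TZVP misses that at ωB97M-V/def2-TZVP by 1.5 kcal/mol; this step is one of the 49 steps counted.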